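`C[CH:6]=O.C=[C:2](C)[CH:3]=O`

C2-C6 forms, C3-H6 forms, C6-H6 breaks and C2-C3 breaks in `C[CH:6]=O.C=[C:2](C)[CH:3]=O>>C=[C:2](C)[C:6](C)=O.O=[CH2:3]`. In this step, as in every member of its class, a carbon-carbon bond forms, a carbon-hydrogen bond forms, a carbon-carbon bond breaks and a carbon-hydrogen bond breaks; the members are steps that start from two molecules, all from a public data set and recomputed here. In the steps of one class the same bonds change and the same ones share an atom; the members have at most 10 non-hydrogen atoms. Acetaldehyde supplies C6, its carbonyl carbon, which bears a methyl group, a doubly bonded oxygen and the hydrogen H6. Methacrolein supplies C2 and C3, joined by a single bond. C2 is an alkene carbon: it bears a methyl group and a double bond to a methylene end. C3 is the carbon of the formyl group and bears a doubly bonded oxygen and one hydrogen. The reacting carbons C3 and C6 are both aldehyde carbons, whereas C2 carries no hydrogen as drawn. H6 passes from C6 to C3, and C6 takes the place of C3 on C2. At the saddle point the reacting atoms C2, C3, H6 and C6 form a ring of four atoms. In methyl isopropenyl ketone, C2-C6 is the new bond, and C6 now bears the methyl group, the oxygen and C2. In formaldehyde, C3-H6 is the new bond, and C3 now bears two hydrogens and its oxygen. The geometries come from B3LYP-D3(BJ)/def2-SVP; the barriers, electronic energies in the gas phase, count from the separated molecules. +1.2 kcal/mol: by so much this step's barrier moves from M06-2X/def2-TZVP, 74.4 kcal/mol, to ωB97M-V/def2-TZVP, 75.6 kcal/mol. The class's own record, 86 steps computed alike: a median move of +1.5 kcal/mol, eight of ten from +0.8 kcal/mol to +1.9 kcal/mol: this step lies inside that span. For a next step of this class computed alike, add the class's median to its barrier at M06-2X/def2-TZVP and allow 0.7 kcal/mol either way for the barrier at ωB97M-V/def2-TZVP: it held in eight of ten or more of these steps. If nothing is added, this step's barrier at M06-2X/def2-TZVP is 1.2 kcal/mol off the one at ωB97M-V/def2-TZVP; once the median is added the distance is 0.3 kcal/mol (the sum: 75.9 kcal/mol): within the allowance. The 86 steps counted include this step.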